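`N#CC[C:4]#[N+:2][S-:1].C[C:6](C)=[N:7]C1CC1`

Let us put one position on the board and keep our eyes on it: the group on C4. We try four groups there, namely cyanomethyl, trifluoromethyl, methyl and difluoromethyl, and the rest of the reacting pair stays the same from member to member.

Here is the cyanomethyl member, written out with its reacting atoms labelled: `N#CC[C:4]#[N+:2][S-:1].C[C:6](C)=[N:7]C1CC1>>C[C:6]1(C)[S:1][N:2]=[C:4](CC#N)[N:7]1C1CC1`. The partner that carries the varied group is a chain of carbon, nitrogen and sulfur, `N#CC[C:4]#[N+:2][S-:1]`, with a triple bond between C4 and N2, a formal positive charge on N2 and a formal negative charge on S1. The other partner is the same in all four members: the imine `C[C:6](C)=[N:7]C1CC1`, with its double bond between C6 and N7, two methyl groups on C6 and a cyclopropyl group on N7.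

Now we read the arrow. Two bonds form across these partners: C4-N7 and S1-C6. N7-C6 drops to a single bond. C4-N2 is drawn triple on the left of the arrow and double on the right. C4 and S1 are the two ends of the chain, and N7 and C6 are the two ends of the imine double bond, so a ring closes. The product of this member is `CC1(C)SN=C(CC#N)N1C1CC1`, a five-membered ring that holds one sulfur, two nitrogens and two carbons.

The other three chains are `FC(F)(F)[C:4]#[N+:2][S-:1]`, `C[C:4]#[N+:2][S-:1]` and `FC(F)[C:4]#[N+:2][S-:1]`, for the trifluoromethyl, methyl and difluoromethyl members in that order. In every member the varied group is bonded straight to C4, the carbon that takes up the new bond to N7, and the atom bonded to C4 is a carbon each time. What differs sits on that carbon. The trifluoromethyl member has three fluorines there, the difluoromethyl member two fluorines and a hydrogen, the cyanomethyl member a cyano group and two hydrogens, and the methyl member three hydrogens. So we can sort them as drawn: two members with fluorine on the carbon next to C4, one with a cyano group on that carbon, and one with neither. The other end of the chain, S1, is reached from C4 only through N2.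

That leaves some questions on the board. How high is the barrier for each member? Which other quantity changes from one member to the next along with that barrier? What do the two new bonds look like at the saddle point?

We need one convention for the energies, and we state it now: here the level is ωB97M-V/def2-TZVP//B3LYP-D3(BJ)/def2-SVP in the gas phase, energies are told in electronic energy and a barrier is measured from the separated molecules, save where something else is named. How high, then, are the barriers? The calculation sets the four side by side, in rising order of the barrier in electronic energy above the separated molecules at ωB97M-V/def2-TZVP//B3LYP-D3(BJ)/def2-SVP in the gas phase: the trifluoromethyl member, -2.4 kcal/mol; the cyanomethyl member, -0.6 kcal/mol, and the difluoromethyl member, -0.5 kcal/mol, about the same; the methyl member, 3.6 kcal/mol. We write beside that line a range of 6.0 kcal/mol between the lowest and the highest value of the barrier in electronic energy above the separated molecules at ωB97M-V/def2-TZVP//B3LYP-D3(BJ)/def2-SVP in the gas phase in the series.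

We take one quantity at a time now. The candidate that comes to mind at once is the energy of the whole step, from the two separate partners to the ring. What does the whole step give for each member? In rising order of the reaction energy in electronic energy between the separate, relaxed molecules of the two sides at ωB97M-V/def2-TZVP//B3LYP-D3(BJ)/def2-SVP in the gas phase: the trifluoromethyl member, -55.7 kcal/mol, and the cyanomethyl member, -55.3 kcal/mol, and the difluoromethyl member, -55.0 kcal/mol, about the same; the methyl member, -45.8 kcal/mol. We leave those two lines side by side on the board and move on.

Next we turn from energies to the bonds themselves, and we need a word on the measure: by bond order is meant the Wiberg bond order in the IAO basis, at B3LYP-D3(BJ)/def2-SVP. Where on the path does the saddle point stand? The transition state is early in all four members. How much of the change has been made there, counted over the two new bonds? The two forming bonds have made 21% of their change in bond order on average at the transition state of the cyanomethyl member, and the two forming bonds have made 21% of their change in bond order on average at the transition state of the difluoromethyl member. We write the two other members beside them: the two forming bonds have made 16% of their change in bond order on average at the transition state of the trifluoromethyl member, and the two forming bonds have made 24% of their change in bond order on average at the transition state of the methyl member.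

Which of the two new bonds has come further? We write down three members in a row: C4-N7 is further along than S1-C6 at the transition state of the cyanomethyl member, C4-N7 is further along than S1-C6 at the transition state of the difluoromethyl member, and C4-N7 is further along than S1-C6 at the transition state of the trifluoromethyl member. The trifluoromethyl member also gets its two values, bond by bond: C4-N7 stands at 25% of its change in bond order at the transition state of the trifluoromethyl member, and S1-C6 stands at 6% of its change in bond order. For the methyl member we put the two bonds down in the same way: C4-N7 stands at 30% of its change in bond order at the transition state of the methyl member, and S1-C6 stands at 17% of its change in bond order. How evenly do the two new bonds change in each member? In rising order of the synchronicity at the transition state: the trifluoromethyl member, 0.40; the difluoromethyl member, 0.53; the cyanomethyl member, 0.61; the methyl member, 0.73.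

From bond orders we go to plain distances at the saddle point, one new bond at a time. For C4-N7 the optimised structures have C4-N7 at 2.03 Å at the transition state of the cyanomethyl member and C4-N7 at 2.04 Å at the transition state of the trifluoromethyl member. Beside these stand C4-N7 at 2.02 Å at the transition state of the methyl member and C4-N7 at 2.00 Å at the transition state of the difluoromethyl member. What about the other new bond? In rising order of the length of S1-C6 at the transition state: the methyl member, 2.93 Å; the cyanomethyl member, 3.10 Å; the difluoromethyl member, 3.19 Å; the trifluoromethyl member, 3.41 Å. Does the S1-C6 distance at the transition state go along with the barrier here? Among the four members, in every pair that differs in both, the lower barrier in electronic energy above the separated molecules at ωB97M-V/def2-TZVP//B3LYP-D3(BJ)/def2-SVP in the gas phase goes with the longer S1-C6 distance at the transition state.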